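Study notes on one step, reading the drawing first: `c1ccc(NC(=O)Nc2cccc([N+](=O)[O-])[c:5]2[O-:2])cc1.C[CH2:3][Br:6]>>[CH2:3]([O:2][c:5]1c(NC(Nc2ccccc2)=O)cccc1[N+]([O-])=O)C.[Br-:6]`. O2 bears the formal negative charge and sits on ring carbon C5. The two ring carbons next to C5 carry a nitro group on one side and the nitrogen of a urea on the other. C3 is a methylene carbon that holds a methyl group and Br6. The drawing shows an SN2 attack on an alkyl halide by an aryloxide. What has to change? O2-C3 forms and C3-Br6 breaks, and on the product side the negative charge sits on the bromide.

The forecaster reasoned that the charge on O2 would be spread into the ring and onto the nitro group, and that this oxygen would be a poor nucleophile. The forecaster expected the neighbouring urea group to stabilize the reactant further. The forecaster reasoned that the electronic energy of the transition state would lie above the separated partners. It argued that bringing two molecules together would add a further cost in free energy. The forecaster thought a stabilized nucleophile would give a central to slightly late transition state. It expected C3-Br6 to be substantially stretched from its normal length there. It expected O2-C3 to be well above a normal ether bond.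

In the reactant the calculation yields C3-Br6 of length 1.98 Å at the path's reactant end. The optimised saddle point has O2-C3 at 2.06 Å and C3-Br6 at 2.48 Å at the saddle point. In the product the computed structure has O2-C3 measuring 1.45 Å at the product end. For the forming bond, the blind forecast of 2.00 Å for O2-C3 at the transition state is 0.06 Å shorter than the calculated value. The guess of 2.42 Å for C3-Br6 is 0.06 Å shorter than the calculated value.

Bond orders next, with a note on terms: GFN2-xTB gave the Wiberg bond orders and the charges. The saddle point carries an O2-C3 bond order of 0.28 at the saddle and a C3-Br6 bond order of 0.51. The ring side of O2 counts too, and the same structure has a C5-O2 bond order of 1.35. Which partner gives electrons? The substrate has given up charge at the transition state, and the bromoethane has taken up charge at the saddle point.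

Now the height of the step. The source of structures and energies is the neural network potential OrbMol v2. For the energies, the zero is the separated molecules, in gas-phase free energy (low modes treated after Grimme, at 298 K and 1 atm), unless noted. The calculation arrives at a barrier of 20.5 kcal/mol. The blind forecast of 22.0 kcal/mol for the barrier lies 1.5 kcal/mol over the calculated value. The products come with a reaction energy of 12.5 kcal/mol, between the separated, relaxed molecules of the two sides. The path began from one starting conformer. The potential approximates ωB97M-V with def2-TZVPD. The uphill reaction energy belongs to the gas phase, where nothing solvates the small halide ion; in a polar solvent such an alkylation as a rule runs downhill.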